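In `C[C:4]#[N+:7][CH2-:9].C[C:8]#[C:5]c1ccc(Br)cc1>>C[C:4]1=[N:7][CH2:9][C:5](c2ccc(Br)cc2)=[C:8]1C` the bonds to be made are C4-C8 and C9-C5, and no bond has to be broken outright. Each of them joins a carbon of one partner to a carbon of the other. The remaining changes in the drawing are changes of order. C8-C5, the triple bond of the alkyne, drops to a double bond. The carbon-nitrogen triple bond at the methyl-bearing end of the ylide is drawn as a double bond in the product, while C9-N7 is drawn as a single bond on both sides of the arrow. As drawn, from left to right, this step is a 1,3-dipolar cycloaddition of a nitrile ylide to an alkyne.

One partner, `[CH2-:9][N+:7]#[C:4]C`, offers a chain of three atoms, C4, N7 and C9. C4 carries a methyl group and is triple-bonded to N7, which bears the formal positive charge. C9 is a methylene end, bonded to N7, and bears the formal negative charge. The other partner, `C[C:8]#[C:5]c1ccc(Br)cc1`, is an alkyne with a different group at each carbon: a methyl group on C8 and a para-bromophenyl group on C5. Neither alkyne carbon carries a hydrogen. The bromine stands on the aryl ring, at the position opposite the alkyne, and so at none of the reacting atoms.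

The pairing as drawn puts the two methyl-bearing carbons, C4 and C8, next to each other, and it joins the methylene carbon C9 to the aryl-bearing carbon C5. The product, `C[C:4]1=[N:7][CH2:9][C:5](c2ccc(Br)cc2)=[C:8]1C`, is a five-membered ring containing one nitrogen, and every atom of both partners is still present in it. Reading around that ring from the nitrogen gives N7, C4, C8, C5, C9 and back to N7. C4 keeps its methyl group and is now double-bonded to N7. C9 keeps its two hydrogens and stands as a saturated ring carbon between N7 and C5. C5 and C8 keep the aryl and methyl groups and share the ring's carbon-carbon double bond. Both formal charges are gone.

Energies are electronic, at B3LYP-D3(BJ)/def2-SVP in the gas phase, counted from the complex of the two partners; how far a bond has come means the share made of its change in Wiberg bond order between the path's two ends. The barrier comes to 12.1 kcal/mol, the reaction energy to -84.9 kcal/mol. At the saddle point C4-C8 measures 2.34 Å (bond order 0.24) and C9-C5 measures 2.60 Å (bond order 0.16). 19%: so far, on the mean, the two forming bonds have come at the saddle point; over 94 steps of the class, computed alike, the median is 18%, and the middle eight tenths run from 15% to 20%: this step lies at the upper edge of that span, within a point of its end. Up to a reaction energy of -88.7 kcal/mol, their median, these steps make up the more downhill half, with saddle points at a median of 17%; the other half at 19%: in this class the bonds have come less far at the saddle points of the more downhill steps; this step is of the less downhill half. Its class beside two others computed alike, in the order of their median reaction energies; each gives that median and the median of how far the bonds have come at the saddle points: this step's class, 94 steps: -88.7 kcal/mol, 18%; a transfer of two hydrogens from formic acid to a carbonyl group, drawn as one step, 138 steps: -16.9 kcal/mol, 42%; a 1,5-electrocyclisation of a vinyldiazo compound to a 3H-pyrazole, 77 steps: -3.9 kcal/mol, 41%. On a next step of this step's class allow for 3 points to either side of the class's median: eight of ten or more of its steps lie within that; less far the more downhill that next step is. At the more reliable ωB97M-V/def2-TZVP the median reaction energy for the 1,5-electrocyclisation of a vinyldiazo compound to a 3H-pyrazole would be about -11 kcal/mol in place of -3.9 kcal/mol.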